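`C[C:7](=[O:1])/[CH:9]=[C:2](/Br)[CH3:3]`

Start with what is drawn. C7 carries a methyl group and the carbonyl oxygen O1, C9 links C7 to C2, and C2 carries bromine and the methyl carbon C3, which holds H3. The step as drawn is `C[C:7](=[O:1])/[CH:9]=[C:2](/Br)[CH3:3]>>C/[C:7]([OH:1])=[CH:9]/[C:2](Br)=[CH2:3]`.

The step drawn here, read from left to right, is a [1,5] sigmatropic shift of hydrogen from a methyl group, cis to the carbonyl group, to the oxygen of an enone or enal, giving a dienol.

What must change? The H3-C3 bond breaks and the H3-O1 bond forms. C3-C2 rises to a double bond, C2-C9 drops to a single bond, C9-C7 rises to a double bond, and C7-O1 drops to a single bond.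

How high should the barrier be? The forecaster reasoned that H3 would have to migrate between the two ends of a delocalized chain. The forecaster judged the H3-C3 bond of the methyl group not very acidic. It judged the carbonyl oxygen only a modest acceptor. It thought the bromine on C2 would change little. The forecaster concluded that the shift would be demanding in the gas phase.

And the energy of the whole step? The forecaster reasoned that trading the carbon-oxygen double bond for a weaker carbon-carbon double bond and a new H3-O1 bond would cost energy. It expected the conjugated bromodiene and the conjugated enol of the product to give part of that back.

Before any number, what exactly is being counted? What follows is electronic energy at ωB97M-V/def2-TZVP on geometries from B3LYP-D3(BJ)/def2-SVP in the gas phase, with each barrier counted from the reactant at its lowest located minimum, wherever nothing else is named.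

So how high is the saddle point? The calculation gives a barrier of 29.8 kcal/mol at ωB97M-V/def2-TZVP//B3LYP-D3(BJ)/def2-SVP in the gas phase, in electronic energy, above the reactant at its lowest located minimum. The blind forecast of 37.0 kcal/mol for the barrier in electronic energy above the reactant at its lowest located minimum at ωB97M-V/def2-TZVP//B3LYP-D3(BJ)/def2-SVP in the gas phase was 7.2 kcal/mol too high.

Is that the only figure worth asking for? Next comes a barrier of 27.0 kcal/mol at ωB97M-V/def2-TZVP//B3LYP-D3(BJ)/def2-SVP in the gas phase, in electronic energy with zero-point energy, above the reactant at its lowest located minimum. Enthalpy brings a barrier of 26.4 kcal/mol at ωB97M-V/def2-TZVP//B3LYP-D3(BJ)/def2-SVP in the gas phase, in enthalpy, above the reactant at its lowest located minimum. Free energy brings a barrier of 27.9 kcal/mol at ωB97M-V/def2-TZVP//B3LYP-D3(BJ)/def2-SVP in the gas phase, in free energy (harmonic, 1 atm), above the reactant at its lowest located minimum.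

What about the soft vibrations? The treatment of low modes after Grimme gives each vibration an entropy between that of a harmonic oscillator and that of a free rotor, closer to the rotor the softer the vibration, while zero-point energy and enthalpy stay harmonic. That treatment yields a barrier of 27.7 kcal/mol at ωB97M-V/def2-TZVP//B3LYP-D3(BJ)/def2-SVP in the gas phase, in free energy (low modes after Grimme, 1 atm), above the reactant at its lowest located minimum.

What does the standard state do? Changing it brings a barrier of 27.9 kcal/mol at ωB97M-V/def2-TZVP//B3LYP-D3(BJ)/def2-SVP in the gas phase, in free energy (harmonic, 1 M), above the reactant at its lowest located minimum. With the low modes treated as above, the figure is a barrier of 27.7 kcal/mol at ωB97M-V/def2-TZVP//B3LYP-D3(BJ)/def2-SVP in the gas phase, in free energy (low modes after Grimme, 1 M), above the reactant at its lowest located minimum.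

From where does the count start? The minimum at the reactant end of the path is a starting point of its own. Back in electronic energy, the count from there gives a barrier of 29.8 kcal/mol at ωB97M-V/def2-TZVP//B3LYP-D3(BJ)/def2-SVP in the gas phase, in electronic energy, above the minimum at the reactant end of the path.

Where does the step lead? The path shows an 11.5 kcal/mol reaction energy at B3LYP-D3(BJ)/def2-SVP in the gas phase, in electronic energy, between the minima at the two ends of the path. The step has a 10.2 kcal/mol reaction energy at ωB97M-V/def2-TZVP//B3LYP-D3(BJ)/def2-SVP in the gas phase, in electronic energy, between the minima at the two ends of the path. The step also shows a 10.5 kcal/mol reaction energy at ωB97M-V/def2-TZVP//B3LYP-D3(BJ)/def2-SVP in the gas phase, in electronic energy, between the reactant and the product, each at its lowest located minimum. The blind forecast of 10.0 kcal/mol for the reaction energy in electronic energy between the reactant and the product, each at its lowest located minimum at ωB97M-V/def2-TZVP//B3LYP-D3(BJ)/def2-SVP in the gas phase was 0.5 kcal/mol too low, which counts as a hit.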